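`N#CC[C:5](CC#N)=[S+:7][O-:6].FC(F)(F)[C:2]#[CH:3]>>N#CC[C:5]1(CC#N)[S:7][O:6][C:2](C(F)(F)F)=[CH:3]1`

`C1CC1[C:5](C1CC1)=[S+:7][O-:6].FC(F)(F)[C:2]#[CH:3]>>FC(F)(F)[C:2]1=[CH:3][C:5](C2CC2)(C2CC2)[S:7][O:6]1`

Read from left to right, both reactions drawn here are of one class: each is a 1,3-dipolar cycloaddition of a sulfine (a thiocarbonyl oxide) to an alkyne.

One change separates the two structures: the group on C5. The cyanomethyl member has two cyanomethyl groups there, each a methylene carbon bonded to C5 and carrying a cyano group. The cyclopropyl member has two cyclopropyl groups there, each a three-membered carbon ring bonded to C5 through one ring carbon. Everything else in the two drawings is identical.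

In both members the sulfine has C5 double-bonded to S7; S7 carries a formal positive charge and is bonded to O6, which carries a formal negative charge. The partner in both is the same alkyne: C2 triple-bonded to C3, with a trifluoromethyl group on C2 and a hydrogen on C3.

Two bonds form in both reactions, C5-C3 and O6-C2, and no bond breaks. As drawn, C5-S7 is double in the sulfine and single in the product, and C3-C2 is triple in the alkyne and double in the product. The changed group sits directly on C5, a reacting atom and one end of the new C5-C3 bond.

Each product is a neutral five-membered ring of C5, S7, O6, C2 and C3. C5 carries its two groups and is bonded to S7 and C3; C2 carries the trifluoromethyl group and is bonded to O6.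

For either member a barrier is the height above the separated molecules; each structure is the one optimised in the gas phase, and the solvent model is laid on it by a single point; every barrier below is an electronic energy at B3LYP-D3(BJ)/def2-SVP; which barrier is the lower is said only for gaps over 1.0 kcal/mol. The barriers in the gas phase are 10.7 kcal/mol for the cyanomethyl member and 12.2 kcal/mol for the cyclopropyl member; the gap is 1.5 kcal/mol, and the lower barrier is the cyanomethyl member's. In a conductor-like polarizable continuum model of toluene one finds a barrier of 12.2 kcal/mol for the cyanomethyl member and of 13.2 kcal/mol for the cyclopropyl member, a gap of 1.0 kcal/mol: too close to call. From the gas phase to the conductor-like model of toluene the cyanomethyl member's barrier moves by +1.5 kcal/mol and the cyclopropyl member's by +1.0 kcal/mol; the cyclopropyl member's barrier less the cyanomethyl member's makes a gap of +1.5 kcal/mol before the change and of +1.0 kcal/mol after, a move of 0.5 kcal/mol. Over 562 counted pairs, made of 457 reactions of this class, a gap moves by 0.2 kcal/mol in the median where a barrier moves by 1.6 kcal/mol (sizes alone), and by 0.5 kcal/mol or less in eight pairs of ten; counted over the 276 pairs whose gap is called in the gas phase: the same order in the conductor-like model of toluene in 243, the other order in none, too close to call in 33; this pair is among those counted. Where a further pair of the class comes in, the gap in the conductor-like model of toluene is estimated as the gap in the gas phase, plus or minus 0.5 kcal/mol in eight cases of ten; a barrier by itself moves by 1.6 kcal/mol in the median, at least twice as far as a gap (0.2 kcal/mol); none of these numbers says how accurate the continuum model is. With 0.5 kcal/mol, the move of this pair's gap lies within the 0.5 kcal/mol that eight of ten keep; and the order that is called in the gas phase cannot be called in the conductor-like model of toluene.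

How often such an estimate holds was counted on some computed cases of the class; for further cases it may hold less often.

Oxidised sulfur needs a larger basis than def2-SVP. Outside that comparison, on the same geometries, the more reliable ωB97M-V/def2-TZVP gives gas-phase barriers of 20.4 kcal/mol for the cyanomethyl member and 21.1 kcal/mol for the cyclopropyl member.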